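On the left of `CC(=O)OC[C:5]#[N+:4][CH-:3]/[CH:7]=[N:9]/C>>CC(=O)OC[c:5]1[n:9](C)[cH:7][cH:3][n:4]1`, C5 carries an acetoxymethyl group, N9 carries a methyl group, and C3 and C7 carry one hydrogen each.

The step drawn here, read from left to right, is a ring closure of a C-imidoyl nitrile ylide to an imidazole.

The left-hand molecule is an open chain, and C5 and N9 are the two ends of its run of five atoms. C5 is triply bonded to N4, which bears a formal positive charge. The neighbouring C3 bears a formal negative charge, and C7 is doubly bonded to N9. The molecule on the right has no formal charge on any atom. It is a five-membered ring of three carbons and two nitrogens. The one new bond is C5-N9, which closes the ring, and the drawing shows no bond lost outright. Written with alternating single and double bonds, the ring has the following changes. C3-C7 rises to a double bond. C7-N9 drops to a single bond. C5-N4, a triple bond on the left, stands as a double bond on the right. In the ring, the acetoxymethyl group sits on C5, the carbon between the two nitrogens, and the methyl group sits on N9.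

In this class one molecule becomes another; a reaction energy here is the product side's energy less the reactant side's, taken between the reactant and the product, each at its lowest located minimum; a single level serves throughout, B3LYP-D3(BJ)/def2-SVP in the gas phase, for geometries and harmonic frequencies too. The correction of this step is +3.4 kcal/mol: its reaction energy is -58.8 kcal/mol in electronic energy and -55.4 kcal/mol with zero-point energy. Zero-point energy is what vibrations hold even at absolute zero, and the correction is its change from the reactant side to the product side; as many molecules leave as entered, and what changes is how stiff the vibrations are. Over 17,607 computed steps of every class in which one molecule becomes another (up to 26 non-hydrogen atoms), the corrections have 0.0 kcal/mol as their median, and four in five of them lie from -0.9 kcal/mol to +1.9 kcal/mol; for any such step of a class not counted here the rule by the count of molecules lets the electronic reaction energy stand as the estimate; margin 1.9 kcal/mol. Taken by itself, this class has 77 counted steps with a median correction of +3.0 kcal/mol, and +2.7 kcal/mol to +3.3 kcal/mol holds four in five; the step told here stands over that range. The class's rule gives a further step's reaction energy with zero-point energy as its electronic reaction energy plus 3.0 kcal/mol, and its margin is 0.3 kcal/mol, that range's farthest reach from its median, which covers at least four in five of the counted steps; neither margin says how accurate a reaction energy is at this level: each measures the spread of the correction. Here the rule by the count of molecules leaves -58.8 kcal/mol as it stands, and the calculation gives -55.4 kcal/mol: a gap of 3.4 kcal/mol, outside that rule's margin of 1.9 kcal/mol. The class's rule on this step: -58.8 kcal/mol plus 3.0 kcal/mol gives -55.8 kcal/mol, which lies 0.4 kcal/mol from the computed -55.4 kcal/mol, outside the class's margin of 0.3 kcal/mol; of the two the class's rule lands nearer.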